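Let us start with what stands on the board. On the left we have `FC(F)(F)/[CH:4]=[CH:6]/[CH:2]=[CH2:8]`, with the trifluoromethyl group on C4 and a bare methylene end at C8. Beside it we draw `N#CCOC(=O)[CH:3]=[CH2:9]`, with the ester group on C3 and a bare methylene end at C9. The ester oxygen carries a carbon that bears the cyano group. On the right stands `N#CCOC(=O)[C@H:3]1[CH2:8][CH:2]=[CH:6][C@@H:4](C(F)(F)F)[CH2:9]1`.

As drawn, from left to right, this step is a Diels-Alder reaction.

Two bonds form, C8-C3 and C4-C9. C2-C6 rises to a double bond, while C8-C2, C6-C4 and C3-C9 each drop to a single bond. The six carbons C3, C8, C2, C6, C4 and C9 close a ring. The transition state on our path is endo, with the ester carbonyl group s-cis to the reacting C3-C9 double bond.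

What might we think before any energy goes up? The forecaster reasoned that both partners were poor in electrons. It argued that the ester group and the trifluoromethyl group each pulled density away, so the donor-acceptor pairing should be weakened. The forecaster expected a barrier above that of the same acrylate with an unsubstituted diene. The forecaster expected the reaction to run downhill, since two carbon-carbon pi bonds should become two sigma bonds.

Now we turn to energies. What follows is electronic energy at ωB97M-V/def2-TZVP on geometries from B3LYP-D3(BJ)/def2-SVP in the gas phase, with each barrier counted from the separated molecules, wherever nothing else is named. For the climb, the calculation gives a barrier of 14.4 kcal/mol above the separated molecules, in electronic energy at ωB97M-V/def2-TZVP//B3LYP-D3(BJ)/def2-SVP in the gas phase. The blind forecast of 24.0 kcal/mol for the barrier in electronic energy above the separated molecules at ωB97M-V/def2-TZVP//B3LYP-D3(BJ)/def2-SVP in the gas phase lies 9.6 kcal/mol over the calculated value.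

So we have our starting value, and we can walk along the kinds of energy. Zero-point energy is the energy that a molecule's vibrations keep even in their lowest level. With that term included, we write a barrier of 16.3 kcal/mol above the separated molecules, in electronic energy with zero-point energy at ωB97M-V/def2-TZVP//B3LYP-D3(BJ)/def2-SVP in the gas phase.

Enthalpy comes next, and the board takes a barrier of 15.4 kcal/mol above the separated molecules, in enthalpy at ωB97M-V/def2-TZVP//B3LYP-D3(BJ)/def2-SVP in the gas phase. Going from electronic energy to enthalpy at B3LYP-D3(BJ)/def2-SVP in the gas phase moves the barrier, counted from the separated molecules, by 1.0 kcal/mol: the two values count as about the same.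

Then we reach free energy, where the calculation has a barrier of 30.7 kcal/mol above the separated molecules, in free energy (harmonic, 1 atm) at ωB97M-V/def2-TZVP//B3LYP-D3(BJ)/def2-SVP in the gas phase. Going from electronic energy to free energy (harmonic, 1 atm) at B3LYP-D3(BJ)/def2-SVP in the gas phase raises the barrier, counted from the separated molecules, by 16.3 kcal/mol.

Let us now treat the low modes differently, which brings us to a barrier of 31.3 kcal/mol above the separated molecules, in free energy (low modes after Grimme, 1 atm) at ωB97M-V/def2-TZVP//B3LYP-D3(BJ)/def2-SVP in the gas phase. Our last choice is the standard state, and for that column we note a barrier of 28.8 kcal/mol above the separated molecules, in free energy (harmonic, 1 M) at ωB97M-V/def2-TZVP//B3LYP-D3(BJ)/def2-SVP in the gas phase. With both choices made, the final entry is a barrier of 29.4 kcal/mol above the separated molecules, in free energy (low modes after Grimme, 1 M) at ωB97M-V/def2-TZVP//B3LYP-D3(BJ)/def2-SVP in the gas phase.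

Where does the step lead?

The path ends with a -39.1 kcal/mol reaction energy between the minima at the two ends of the path, in electronic energy at ωB97M-V/def2-TZVP//B3LYP-D3(BJ)/def2-SVP in the gas phase.

The geometry method shows a -36.0 kcal/mol reaction energy between the minima at the two ends of the path, in electronic energy at B3LYP-D3(BJ)/def2-SVP in the gas phase.

The separated partners show a -48.3 kcal/mol reaction energy between the separate, relaxed molecules of the two sides, in electronic energy at ωB97M-V/def2-TZVP//B3LYP-D3(BJ)/def2-SVP in the gas phase.

The blind forecast of -39.0 kcal/mol for the reaction energy in electronic energy between the separate, relaxed molecules of the two sides at ωB97M-V/def2-TZVP//B3LYP-D3(BJ)/def2-SVP in the gas phase lies 9.3 kcal/mol over the calculated value.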